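`C[C:6]#[N+:9][S-:8].CO[C@@H](C)[CH:3]=[O:7]`

Look at what is drawn around the reacting atoms: C6 of the nitrile sulfide carries a methyl group, and the aldehyde carbon C3 carries a hydrogen and stands next to a stereocentre bearing a methoxy group and a methyl group. The step as drawn is `C[C:6]#[N+:9][S-:8].CO[C@@H](C)[CH:3]=[O:7]>>CO[C@@H](C)[C@@H:3]1[S:8][N:9]=[C:6](C)[O:7]1`. As drawn, from left to right, this step is a 1,3-dipolar cycloaddition of a nitrile sulfide to a carbonyl group. On the left stand two molecules. The nitrile sulfide `C[C:6]#[N+:9][S-:8]` is a chain of C6, N9 and S8, with a triple bond from C6 to N9, a formal plus charge on N9 and a formal minus charge on S8. The aldehyde `CO[C@@H](C)[CH:3]=[O:7]` has its double bond between C3 and O7. On the right stands one molecule, `CO[C@@H](C)[C@H:3]1[O:7][C:6](C)=[N:9][S:8]1`, with a neutral five-membered ring made of C3, S8, N9, C6 and O7. Two bonds are new: C6-O7 forms between the nitrile carbon and the carbonyl oxygen, and S8-C3 forms between the sulfur and the carbonyl carbon. No pair of atoms comes apart in the drawing: O7-C3 drops to a single bond, and C6-N9 is drawn double in the product. C3 now holds four different partners and is drawn as a new stereocentre with a set configuration, right beside the old one. Electronic energies in the gas phase are used throughout; the two levels differ in how the energy is computed, not in the structures: the geometries are those of B3LYP-D3(BJ)/def2-SVP; reaction energies are differences between the separate, relaxed molecules of the two sides. For this step the calculation gives a reaction energy of -28.9 kcal/mol at B3LYP/def2-SVP and of -35.8 kcal/mol at B3LYP-D3(BJ)/def2-SVP: a shift of -6.9 kcal/mol. For this class (63 counted steps), the shift has a median of -7.3 kcal/mol, eight of ten from -9.4 kcal/mol to -5.6 kcal/mol; this step is among those counted and lies inside that span. For a further step of this class, take 7.3 kcal/mol off its reaction energy at B3LYP/def2-SVP to estimate the one at B3LYP-D3(BJ)/def2-SVP; 2.1 kcal/mol is the margin, as far as that span reaches from the median; that margin is on the change of level alone. On this step: -28.9 kcal/mol less 7.3 kcal/mol gives -36.2 kcal/mol, against -35.8 kcal/mol at B3LYP-D3(BJ)/def2-SVP, a gap of 0.4 kcal/mol, inside the margin.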